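`CC(=O)[N-:7]/[N+:5](C)=[N:2]/C.N#CC[CH:1]=[CH2:8]`

Look at this reaction and start with the two bonds you have to make, N2-C1 and N7-C8: `CC(=O)[N-:7]/[N+:5](C)=[N:2]/C.N#CC[CH:1]=[CH2:8]>>CC(=O)[N:7]1[N:5](C)[N:2](C)[C@@H:1](CC#N)[CH2:8]1`. As drawn, from left to right, this step is a 1,3-dipolar cycloaddition of an azimine to an alkene.

Now read the partners atom by atom. In `CC(=O)[N-:7]/[N+:5](C)=[N:2]/C` you have a chain of three nitrogens, N7, N5 and N2. N7 carries the acetyl group and the formal negative charge. N5 carries a methyl group and the formal positive charge, and N2 carries the other methyl group and is drawn double-bonded to N5. N5 sits in the middle of that chain and takes neither new bond. In `N#CC[CH:1]=[CH2:8]` you have a double bond between C1 and C8: C1 carries the cyanomethyl group, and C8 is a methylene end.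

So the two ends of the nitrogen chain meet the two ends of the alkene. Take care with the direction: N7, with its acetyl group, is joined to the methylene carbon C8, and N2, with its methyl group, is joined to C1, the carbon with the cyanomethyl group. On the drawing, N2-N5 drops to a single bond and C1-C8 drops to a single bond. The acetyl group, both methyl groups and the cyano group come through as drawn. Count the ring in `CC(=O)N1C[C@H](CC#N)N(C)N1C`: five members, three nitrogens and two carbons in a row.

You now need numbers, and two conventions go with them. Energies are given in electronic energy at B3LYP-D3(BJ)/def2-SVP in the gas phase and a barrier is counted from the complex of the two partners, unless something else is named. By bond order is meant the Wiberg bond order in the IAO basis. The path runs in one stage.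

Where do N2-C1 and N7-C8 stand on the way up? Once 24% of the stretch of the path in which the bonds change lies behind, the electronic energy at B3LYP-D3(BJ)/def2-SVP in the gas phase has come to 11.7 kcal/mol above the complex of the two partners; N2-C1 measures 2.59 Å (bond order 0.10), N7-C8 measures 2.40 Å (0.12).

Where does the transition state lie? The transition state comes at 57% of the stretch of the path in which the bonds change. Its shape is endo, with the cyanomethyl group as the reference group.

How far have the bond changes come there? Judged by how far the bond changes have come at the transition state, 41% on average (under 40% early, over 60% late), the transition state is central; the per cent of the stretch says where it lies on the way, which is another measure.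

How high does the transition state stand? You read a barrier of 18.7 kcal/mol above the complex of the two partners, in electronic energy at B3LYP-D3(BJ)/def2-SVP in the gas phase. Beside it stands a barrier of 23.9 kcal/mol above the complex of the two partners, in electronic energy at ωB97M-V/def2-TZVP//B3LYP-D3(BJ)/def2-SVP in the gas phase.

And where do N2-C1 and N7-C8 stand at the close of the stretch in which they change? Once 100% of the stretch of the path in which the bonds change lies behind, the electronic energy at B3LYP-D3(BJ)/def2-SVP in the gas phase has come to 14.6 kcal/mol below the complex of the two partners; N2-C1 measures 1.58 Å (bond order 0.94), N7-C8 measures 1.52 Å (0.95).

The path goes on beyond the point at 100% of that stretch: the energy there is still 7.6 kcal/mol above the minimum at the product end of the path. The step comes out with a reaction energy that comes to -22.2 kcal/mol between the minima at the two ends of the path, in electronic energy at B3LYP-D3(BJ)/def2-SVP in the gas phase.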